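On the left of `Cc1ccc(C[S:8][O:4][CH2:7][C:2]#[CH:6])cc1>>Cc1ccc(C[S@:8]([CH:6]=[C:2]=[CH2:7])=[O:4])cc1`, S8 carries a para-methylbenzyl group and a single bond to O4. O4 is joined to the methylene carbon C7, and C7 to the alkyne carbon C2, whose triple bond ends at the terminal carbon C6. On the right, S8 keeps the same benzyl group, has a double bond to O4 and is bonded to C6. C6, C2 and C7 now form an allene chain.

Which bonds change? C6-S8 forms and C7-O4 breaks. O4-S8 rises to a double bond, C2-C7 rises to a double bond, and the triple bond C6-C2 becomes a double bond. In the transition state the reacting atoms form a ring of five atoms. The step drawn here, read from left to right, is a [2,3]-sigmatropic rearrangement of a propargylic sulfenate to an allenyl sulfoxide.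

What should the structures promise for the climb? The forecaster reasoned that a lone pair on sulfur would donate into the new carbon-sulfur bond. It thought the weak sulfur-oxygen single bond would change into a much stronger sulfinyl linkage. It expected the bending of the linear alkyne to add a little to the barrier.

And for the overall energy change? The forecaster argued that a strong sulfinyl bond and a carbon-sulfur bond would replace a weak sulfur-oxygen single bond and a carbon-oxygen bond. It expected the passage from alkyne to a slightly less stable allene to offset part of that gain. It concluded that the sulfoxide should lie clearly downhill of the sulfenate.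

How high is the saddle point? Before any energy, the terms: the level is ωB97M-V/def2-TZVP//B3LYP-D3(BJ)/def2-SVP in the gas phase and the energies are given in electronic energy, unless something else is named; a barrier is counted from the reactant at its lowest located minimum. The climb comes out as a 22.7 kcal/mol barrier in electronic energy above the reactant at its lowest located minimum at ωB97M-V/def2-TZVP//B3LYP-D3(BJ)/def2-SVP in the gas phase. The blind forecast of 22.0 kcal/mol for the barrier in electronic energy above the reactant at its lowest located minimum at ωB97M-V/def2-TZVP//B3LYP-D3(BJ)/def2-SVP in the gas phase lies 0.7 kcal/mol under the calculated value and counts as a hit.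

What do other levels make of the same structures? On the geometries optimised at B3LYP-D3(BJ)/def2-SVP, the saddle point's and those of the minima on both sides, the barrier in electronic energy above the reactant at its lowest located minimum in the gas phase comes to 21.3 kcal/mol at B3LYP-D3(BJ)/def2-SVP, 26.8 kcal/mol at M06-2X/6-311+G(d,p), 26.7 kcal/mol at M06-2X/6-31G(d), 25.3 kcal/mol at ωB97X-D/6-311+G(d,p) and 22.7 kcal/mol at ωB97M-V/def2-TZVP. Set against the geometry's own level, going from B3LYP-D3(BJ)/def2-SVP to M06-2X/6-311+G(d,p)//B3LYP-D3(BJ)/def2-SVP, in electronic energy in the gas phase, raises the barrier, counted from the reactant at its lowest located minimum, by 5.5 kcal/mol. Likewise, going from B3LYP-D3(BJ)/def2-SVP to M06-2X/6-31G(d)//B3LYP-D3(BJ)/def2-SVP, in electronic energy in the gas phase, raises the barrier, counted from the reactant at its lowest located minimum, by 5.4 kcal/mol. In the same way, going from B3LYP-D3(BJ)/def2-SVP to ωB97X-D/6-311+G(d,p)//B3LYP-D3(BJ)/def2-SVP, in electronic energy in the gas phase, raises the barrier, counted from the reactant at its lowest located minimum, by 4.0 kcal/mol.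

Where does the step lead? The path closes with a reaction energy in electronic energy between the minima at the two ends of the path at ωB97M-V/def2-TZVP//B3LYP-D3(BJ)/def2-SVP in the gas phase that comes to -4.6 kcal/mol. The same two minima also have a reaction energy in electronic energy between the minima at the two ends of the path at B3LYP-D3(BJ)/def2-SVP in the gas phase that comes to 2.3 kcal/mol. The two sides show a reaction energy in electronic energy between the separate, relaxed molecules of the two sides at ωB97M-V/def2-TZVP//B3LYP-D3(BJ)/def2-SVP in the gas phase that comes to -4.6 kcal/mol. The blind forecast of -17.0 kcal/mol for the reaction energy in electronic energy between the separate, relaxed molecules of the two sides at ωB97M-V/def2-TZVP//B3LYP-D3(BJ)/def2-SVP in the gas phase lies 12.4 kcal/mol under the calculated value.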